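Two bonds have to be made in `CC(=O)[N-:2][N+:7](C)=[CH2:8].CC(=O)[C:3]#[CH:9]>>CC(=O)[N:2]1[N:7](C)[CH2:8][C:3](C(C)=O)=[CH:9]1`: C8-C3 and N2-C9. The step drawn here, read from left to right, is a 1,3-dipolar cycloaddition of an azomethine imine to an alkyne.

What does each molecule bring to these bonds? The azomethine imine `[CH2:8]=[N+:7](C)[N-:2]C(C)=O` offers a chain of three atoms: C8, N7 and N2. C8 is a methylene end, double-bonded to N7. N7 carries the formal positive charge and a methyl group, and N2 carries the formal negative charge and an acetyl group. The alkyne `[CH:9]#[C:3]C(C)=O` has its triple bond between C3 and C9. C3 bears an acetyl group, and C9 is the terminal carbon, with one hydrogen.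

What becomes of the bonds already drawn at these atoms? No bond is broken outright. C8-N7 drops to a single bond, and C3-C9 drops from triple to double.

What is new in the product `CC(=O)[C:3]1=[CH:9][N:2](C(C)=O)[N:7](C)[CH2:8]1`? A five-membered ring closes through N2, N7, C8, C3 and C9. Both nitrogens are now neutral, C8 is a ring methylene, and C3 and C9 are the alkene carbons of the ring.

Both barriers are electronic energies in the gas phase, counted from the separated molecules, on geometries from B3LYP-D3(BJ)/def2-SVP. Between M06-2X/def2-TZVP and ωB97M-V/def2-TZVP this step's barrier moves by -0.3 kcal/mol: from 7.3 kcal/mol to 7.0 kcal/mol. The class's own record, 54 steps computed alike: a median move of -0.8 kcal/mol, eight of ten from -1.3 kcal/mol to -0.4 kcal/mol: this step lies over the upper end of that span. What carries over to a next step computed alike is the barrier at M06-2X/def2-TZVP plus the class's median, with an allowance of 0.5 kcal/mol, as an estimate of the barrier at ωB97M-V/def2-TZVP: it held in eight of ten or more of these steps. Left as it stands, this step's 7.3 kcal/mol at M06-2X/def2-TZVP lies 0.3 kcal/mol from its barrier at ωB97M-V/def2-TZVP; the sum with the median, 6.5 kcal/mol, is 0.5 kcal/mol off, within the allowance; on this step the median added makes the miss larger, not smaller; the allowance is the greater distance from the median to an end of the span, so a step past the end nearer the median may still lie within it. This step is itself among the 54 steps counted.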